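The drawn structures come first: `C(/[CH:9]=[CH:2]/c1c(O)cccc1)(c1ccc(o1)C)=O.[CH:6]1=[CH:8]C[CH:5]=[CH:4]1.O=c1c(Nc2ccccc2)c(Nc2ccccc2)c1=O>>o1c(C)ccc1C(=O)[C@@H:9]1[C@H:8]2[CH:6]=[CH:4][C@H:5](C2)[C@H:2]1c1ccccc1O.c1(Nc2c(c(c2=O)=O)Nc2ccccc2)ccccc1`. The substrate is a ketone with a methylfuran ring on one side and the alkene C9-C2 on the other, and C2 carries a hydroxyphenyl ring. The cyclopentadiene offers C5-C4 and C6-C8 as its two double bonds. The diphenylsquaramide appears unchanged on both sides. In the product C2-C5 and C9-C8 are new bonds. C9-C2, C5-C4 and C6-C8 each drop to a single bond, and C4-C6 turns into a double bond. The methylene carbon of the cyclopentadiene bridges C5 and C8 in the product.

The drawing shows a Diels-Alder reaction of an unsaturated carbonyl compound with a squaramide beside it.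

What can be foreseen from these structures? The forecaster was shown the drawings, the changing bonds, the method and what was asked, but no number. The forecaster reasoned that the two nitrogen-hydrogen groups of the diphenylsquaramide should bind the ketone oxygen and draw electron density from the enone. The forecaster reasoned that the carbonyl would polarize the alkene and make C2 the electrophilic end. It expected the binding at the oxygen to increase this imbalance. The forecaster thought that the hydroxyphenyl ring on C2 would weaken the electrophilic character of that carbon somewhat. It expected C2-C5 to be clearly shorter than C9-C8 in the transition structure.

The barrier called for a second line of reasoning. The forecaster judged the substrate a fairly poor dienophile, since part of its conjugation would be lost on reaction. It thought the cyclopentadiene a highly reactive diene. It expected the binding of the diphenylsquaramide to ease the barrier further. From these points it concluded on one figure for the electronic barrier in the gas phase.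

What stands behind the numbers below?

OrbMol v2 (a neural network potential) gave geometries and energies. The potential mimics ωB97M-V/def2-TZVPD. A small network taught on related steps at the potential's target DFT level corrected both geometries and energies. In what comes next, values are gas-phase electronic energy, counted from the starting minimum; at the reactant end the molecules form a single complex.

How far apart are C2 and C5 in the transition state? The optimised structure has C2-C5 at 2.08 Å at the saddle. The forecast of 2.05 Å for C2-C5 turned out 0.03 Å too short.

And the partner bond? The calculation places C9-C8 at 2.36 Å in the transition structure. The guess of 2.60 Å for C9-C8 came out 0.24 Å too long. Side by side, C2-C5 at the transition state, 2.08 Å, is shorter than C9-C8, 2.36 Å. The product side has C2-C5 of length 1.57 Å at the path's product end and C9-C8 at 1.58 Å at the end of the path.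

What do the bonds look like in terms of order? Here Wiberg bond orders were computed with GFN2-xTB. The transition state shows a C2-C5 bond order of 0.38 at the saddle and a C9-C8 bond order of 0.23. The alkene of the substrate has a C9-C2 bond order of 1.38. The ring of the cyclopentadiene has a C5-C4 bond order of 1.42, a C4-C6 bond order of 1.39 and a C6-C8 bond order of 1.50.

How much energy separates the two sides of the step? Here the step comes out with an energy of reaction of -19.0 kcal/mol from start to end of the path, with the products still together as one complex.

How high is the saddle point? This step carries a 19.0 kcal/mol barrier. The blind guess of 14.0 kcal/mol for the barrier was 5.0 kcal/mol too low. Only one starting conformer and arrangement of the partners was followed. Not drawn is a hydrogen bond at all three points, from a hydrogen on nitrogen of the diphenylsquaramide to a carbonyl oxygen (two bonds from C9). A hydrogen bond that is not drawn joins another hydrogen on nitrogen of the diphenylsquaramide to a carbonyl oxygen (two bonds from C9) at all three points. The carbonyl group on the alkene lies away from the diene (exo), and the other approach is not told here.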